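The question: describe, from the structures onward, how the reaction `CCC[C:9]1=[CH:3][CH2:5][CH2:11][CH:2]=[C:8]1C.[CH:13]#[CH:12]>>CCC[c:9]1[cH:3][cH:5][cH:11][cH:2][c:8]1C.[CH2:13]=[CH2:12]` runs from its reactant end to its product end.

At the reactant end stand two molecules, `CCC[C:9]1=[CH:3][CH2:5][CH2:11][CH:2]=[C:8]1C` and `[CH:13]#[CH:12]`. The ring partner has six ring atoms, joined in the sequence C9, C3, C5, C11, C2, C8 and back to C9. A propyl group sits on C9 and a methyl group on C8. The ring has its drawn double bonds at C9-C3 and C2-C8, and C5 and C11 are the two ring carbons that each bear two hydrogens, one of them named: H5 on C5 and H11 on C11. The other partner consists of C13 and C12, joined by a triple bond, with one hydrogen on each carbon.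

As drawn, from left to right, this step is a transfer of two hydrogens from a cyclohexadiene to an alkyne, drawn as one step.

Read off the two sides of the reaction, four bonds must change: H5-C5 and C11-H11 break, and H5-C13 and H11-C12 form. The two hydrogens leave the adjacent ring atoms C5 and C11 and arrive on the adjacent atoms C13 and C12. On the right-hand side C13-C12 is drawn double, which gives `C=C`. The ring, without H5 and H11, is drawn as `CCC[c:9]1[cH:3][cH:5][cH:11][cH:2][c:8]1C`, with the propyl group still on C9 and the methyl group still on C8.

Energies and bond orders enter from here on. Unless the sentence names something else, read every energy as electronic energy at B3LYP-D3(BJ)/def2-SVP in the gas phase and every barrier as measured from the complex of the two partners. Charges are IAO charges and bond orders are Wiberg bond orders in the IAO basis.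

Where does the transition state lie? The transition state lies at 48% of the stretch of the path in which the bonds change. The atoms to look at there are H5 and H11: at 48% of the stretch of the path in which the bonds change, the electronic energy at B3LYP-D3(BJ)/def2-SVP in the gas phase is 26.6 kcal/mol above the complex of the two partners, with H5-C13 at 1.52 Å (bond order 0.31), H11-C12 at 1.52 Å (0.31), H5-C5 at 1.25 Å (0.61), C11-H11 at 1.25 Å (0.61). That saddle point stands for a 26.6 kcal/mol barrier in electronic energy above the complex of the two partners at B3LYP-D3(BJ)/def2-SVP in the gas phase. Beside it stands a 36.6 kcal/mol barrier in electronic energy above the complex of the two partners at ωB97M-V/def2-TZVP//B3LYP-D3(BJ)/def2-SVP in the gas phase.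

How far have the four forming and breaking bonds come at the transition state? Early or late is judged here by the bond orders: on average the four forming and breaking bonds have come 34% of their way at the transition state (early under 40%, late over 60%), which makes it early; the place on the way, in per cent of the stretch, is a second measure. And how do those four stand against each other there? At the transition state, H5-C13, H11-C12, H5-C5 and C11-H11 are about equally far along.

Do the bonds in each pair change together or one after the other? Along the path H5-C5 and C11-H11 change together, and along the path H11-C12 and H5-C13 change together. The path has a single stage.

Next the bonds to H5 and H11 are the ones to read again: at 74% of the stretch of the path in which the bonds change, the electronic energy at B3LYP-D3(BJ)/def2-SVP in the gas phase is 7.1 kcal/mol below the complex of the two partners, with H5-C13 at 1.13 Å (bond order 0.81), H11-C12 at 1.14 Å (0.80), H5-C5 at 1.64 Å (0.14), C11-H11 at 1.64 Å (0.14).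

At 74% of that stretch the path is not yet at its end: the energy there lies 48.7 kcal/mol above the minimum at the product end of the path. The calculation gives a -55.8 kcal/mol reaction energy in electronic energy between the minima at the two ends of the path at B3LYP-D3(BJ)/def2-SVP in the gas phase.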